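Which bonds have to be made and broken in `N#CC[N:9]=[N+:2]=[N-:8].c1ccc(CC[C:5]#[CH:4])cc1>>N#CC[n:9]1[n:2][n:8][cH:4][c:5]1CCc1ccccc1`? Two bonds form, N9-C5 and N8-C4, and they tie the two end nitrogens of the azide chain to the two carbons of the alkyne. Nothing in the drawing breaks outright: N2-N8 and C5-C4 both survive, inside the five-membered ring of N9, N2, N8, C4 and C5. In that ring, N9 carries the cyanomethyl group, C5 the phenylethyl chain and C4 its hydrogen. As drawn, from left to right, this step is a 1,3-dipolar cycloaddition of an azide to an alkyne.

What has to be known before a barrier can be trusted as a number? At the very least, where the structures came from. The saddle point and the minima on both sides were optimised at B3LYP-D3(BJ)/def2-SVP in gas phase, and each other level is a single point on those geometries. Two questions stay open. How high is the barrier at each level, and how far does each level stand from the geometry's own? What follows is electronic energy at B3LYP-D3(BJ)/def2-SVP in the gas phase, with each barrier counted from the separated molecules, wherever nothing else is named.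

Over the saddle point, the azide and the alkyne face a barrier of 9.4 kcal/mol at B3LYP-D3(BJ)/def2-SVP in the gas phase, in electronic energy, above the separated molecules. What do the single points bring? The opening one carries a barrier of 18.1 kcal/mol at B3LYP/6-31G(d)//B3LYP-D3(BJ)/def2-SVP in the gas phase, in electronic energy, above the separated molecules. Its neighbour carries a barrier of 19.8 kcal/mol at B3LYP/def2-SVP//B3LYP-D3(BJ)/def2-SVP in the gas phase, in electronic energy, above the separated molecules. The next level assigns the saddle point a barrier of 13.8 kcal/mol at M06-2X/6-31G(d)//B3LYP-D3(BJ)/def2-SVP in the gas phase, in electronic energy, above the separated molecules. Its counterpart in another basis set assigns a barrier of 19.1 kcal/mol at M06-2X/def2-TZVP//B3LYP-D3(BJ)/def2-SVP in the gas phase, in electronic energy, above the separated molecules. The remaining level gives a barrier of 13.5 kcal/mol at ωB97X-D/def2-SVP//B3LYP-D3(BJ)/def2-SVP in the gas phase, in electronic energy, above the separated molecules.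

What about the other end of the path, the ring product? The geometry's own level assigns it a -79.3 kcal/mol reaction energy at B3LYP-D3(BJ)/def2-SVP in the gas phase, in electronic energy, between the separate, relaxed molecules of the two sides. The single points, in turn, assign a -70.7 kcal/mol reaction energy at B3LYP/6-31G(d)//B3LYP-D3(BJ)/def2-SVP in the gas phase, in electronic energy, between the separate, relaxed molecules of the two sides. Next stands a -68.8 kcal/mol reaction energy at B3LYP/def2-SVP//B3LYP-D3(BJ)/def2-SVP in the gas phase, in electronic energy, between the separate, relaxed molecules of the two sides. Then comes a -84.3 kcal/mol reaction energy at M06-2X/6-31G(d)//B3LYP-D3(BJ)/def2-SVP in the gas phase, in electronic energy, between the separate, relaxed molecules of the two sides. The ring product then carries a -75.1 kcal/mol reaction energy at M06-2X/def2-TZVP//B3LYP-D3(BJ)/def2-SVP in the gas phase, in electronic energy, between the separate, relaxed molecules of the two sides. The list closes with a -86.4 kcal/mol reaction energy at ωB97X-D/def2-SVP//B3LYP-D3(BJ)/def2-SVP in the gas phase, in electronic energy, between the separate, relaxed molecules of the two sides.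

Now the check that remains: how far from the reference does each barrier lie? With B3LYP-D3(BJ)/def2-SVP as the reference, B3LYP/6-31G(d)//B3LYP-D3(BJ)/def2-SVP gives a barrier, counted from the separated molecules, that is 8.7 kcal/mol higher, in electronic energy in the gas phase. What share belongs to the dispersion term on these structures? At B3LYP-D3(BJ)/def2-SVP, in electronic energy, the D3(BJ) dispersion term lowers the barrier, counted from the separated molecules, by 10.4 kcal/mol. And the next level in line? With B3LYP-D3(BJ)/def2-SVP as the reference, M06-2X/6-31G(d)//B3LYP-D3(BJ)/def2-SVP gives a barrier, counted from the separated molecules, that is 4.4 kcal/mol higher, in electronic energy in the gas phase. Its counterpart in the other basis set needs the same check. With B3LYP-D3(BJ)/def2-SVP as the reference, M06-2X/def2-TZVP//B3LYP-D3(BJ)/def2-SVP gives a barrier, counted from the separated molecules, that is 9.7 kcal/mol higher, in electronic energy in the gas phase. One level is left to ask about. With B3LYP-D3(BJ)/def2-SVP as the reference, ωB97X-D/def2-SVP//B3LYP-D3(BJ)/def2-SVP gives a barrier, counted from the separated molecules, that is 4.1 kcal/mol higher, in electronic energy in the gas phase.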